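I start with what is drawn: `c1cc([C@@H:2]2[C@@H:8]3[CH:7]=[CH:1][C@@H:11]([CH:5]=[CH:6]3)[CH2:9]2)co1>>[cH:1]1[cH:7][cH:8][cH:6][cH:5][cH:11]1.c1cc([CH:2]=[CH2:9])co1`. A furan ring sits on C2, joined through a ring carbon that has no bond to the oxygen. C2 also carries one hydrogen. Its neighbour C9 is a methylene carbon. C8 stands next to C2, and C11 stands next to C9. Both are bridgeheads, each with one hydrogen. Three bridges of two carbons join them: C7 and C1 with a double bond, C6 and C5 with a double bond, C2 and C9 with a single bond.

Now the product side. C1, C7, C8, C6, C5 and C11 stand in a benzene ring. C2 and C9 leave with the furan ring as its vinyl group. So C8-C2 breaks and C11-C9 breaks. C9-C2 rises to a double bond. The step drawn here, read from left to right, is a retro-Diels-Alder loss of an alkene from a bicyclooctadiene to an arene.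

I fix the geometries next. The saddle point and the minima on both sides were optimised at B3LYP-D3(BJ)/def2-SVP. Every other level here is a single point on those geometries. That leaves three things open. How high is the saddle point above the reactant at each level? What is the energy of the whole step at each level? How far does each single point stand from the geometry's own level?

I need a convention for the numbers: energies are given in electronic energy at B3LYP-D3(BJ)/def2-SVP in the gas phase, unless something else is named, and a barrier is counted from the reactant at its lowest located minimum. I begin at the geometry's own level. This step has a barrier in electronic energy above the reactant at its lowest located minimum at B3LYP-D3(BJ)/def2-SVP in the gas phase that comes to 25.0 kcal/mol. I stay with the same functional name for the first single point, which gives the step a barrier in electronic energy above the reactant at its lowest located minimum at B3LYP-D3(BJ)/6-31G(d)//B3LYP-D3(BJ)/def2-SVP in the gas phase that comes to 24.8 kcal/mol. Then I change the name of the functional, and the step has a barrier in electronic energy above the reactant at its lowest located minimum at M06-2X/6-311+G(d,p)//B3LYP-D3(BJ)/def2-SVP in the gas phase that comes to 30.0 kcal/mol. The last single point brings a barrier in electronic energy above the reactant at its lowest located minimum at ωB97X-D/6-311+G(d,p)//B3LYP-D3(BJ)/def2-SVP in the gas phase that comes to 32.8 kcal/mol.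

Now the two ends of the step, one molecule on the left and two on the right. I take the levels in the same order. I start from a reaction energy of -9.1 kcal/mol in electronic energy between the separate, relaxed molecules of the two sides at B3LYP-D3(BJ)/def2-SVP in the gas phase. The first single point brings a reaction energy of -8.9 kcal/mol in electronic energy between the separate, relaxed molecules of the two sides at B3LYP-D3(BJ)/6-31G(d)//B3LYP-D3(BJ)/def2-SVP in the gas phase. The second brings a reaction energy of -4.5 kcal/mol in electronic energy between the separate, relaxed molecules of the two sides at M06-2X/6-311+G(d,p)//B3LYP-D3(BJ)/def2-SVP in the gas phase. The third brings a reaction energy of -4.4 kcal/mol in electronic energy between the separate, relaxed molecules of the two sides at ωB97X-D/6-311+G(d,p)//B3LYP-D3(BJ)/def2-SVP in the gas phase.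

Back to the saddle point, and to the third question. I set each single point against the geometry's own level, one at a time. For the first, in electronic energy in the gas phase, the change from B3LYP-D3(BJ)/def2-SVP to B3LYP-D3(BJ)/6-31G(d)//B3LYP-D3(BJ)/def2-SVP moves the barrier, counted from the reactant at its lowest located minimum, by 0.1 kcal/mol, which counts as about the same. For the second, in electronic energy in the gas phase, the change from B3LYP-D3(BJ)/def2-SVP to M06-2X/6-311+G(d,p)//B3LYP-D3(BJ)/def2-SVP raises the barrier, counted from the reactant at its lowest located minimum, by 5.0 kcal/mol. For the third, in electronic energy in the gas phase, the change from B3LYP-D3(BJ)/def2-SVP to ωB97X-D/6-311+G(d,p)//B3LYP-D3(BJ)/def2-SVP raises the barrier, counted from the reactant at its lowest located minimum, by 7.9 kcal/mol.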